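Which groups sit on or next to the reacting atoms of `O=[N+]([O-])c1ccc([C:8]([CH:7]=[CH2:5])=[N+:1]=[N-:3])cc1>>O=[N+]([O-])c1ccc([C:8]2=[CH:7][CH2:5][N:3]=[N:1]2)cc1`? C8 bears a phenyl ring with a nitro group in the para position, and its other two neighbours are N1 and C7. C7 bears a single hydrogen. C5 is the methylene end of the vinyl group and bears two hydrogens. N3 is the end of the diazo group and bears no substituent.

As drawn, from left to right, this step is a 1,5-electrocyclisation of a vinyldiazo compound to a 3H-pyrazole.

What is the starting molecule? In `[CH2:5]=[CH:7][C:8](=[N+:1]=[N-:3])c1ccc([N+](=O)[O-])cc1`, a chain of five heavy atoms runs from C5 through C7 and C8 to N1 and N3. C5 and C7 are joined by a double bond, C7 and C8 by a single bond. The diazo group is drawn with a positive formal charge on N1 and a negative formal charge on N3. Apart from the charges of the nitro group, these are the only formal charges in the molecule. The chain is open, and its two ends, C5 and N3, are not yet bonded to each other.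

What does the product look like? In `O=[N+]([O-])c1ccc(C2=CCN=N2)cc1`, those same five atoms make up a five-membered ring of three carbons and two nitrogens. The ring holds two double bonds, one between two carbons and one between two nitrogens, and one methylene group. The formal charges on the two diazo nitrogens are gone.

Which bonds change between the two? The two ends of the chain meet: C5-N3 forms, and it is the one new bond of the step. C7-C8 rises to a double bond. C5-C7 drops to a single bond, and so does C8-N1. N1-N3 is drawn as a double bond on both sides. As drawn, no bond breaks, and the one molecule stays one molecule, so the product is an isomer of the reactant.

What stays as it was? No hydrogen moves: C5 keeps its two hydrogens and C7 keeps its one. The nitrophenyl group stays on C8, which now stands in the ring between C7 and N1. The nitro group stays para to C8 and is drawn the same on both sides.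

Energies are electronic, at B3LYP-D3(BJ)/def2-SVP in the gas phase, counted from the minimum at the reactant end of the path; how far a bond has come means the share made of its change in Wiberg bond order between the path's two ends. 24.2 kcal/mol is the barrier, -7.5 kcal/mol the reaction energy. At the saddle point C5-N3 measures 2.18 Å (bond order 0.44). The forming bond has come 40% of its way at the saddle point; the 58 steps of its class computed alike show a median of 41%, eight of ten between 38% and 43%: this step lies inside that span. Cut in two at their median reaction energy, -2.4 kcal/mol, these steps part so: the half with the lower reaction energies has its saddle points at a median of 40%, the other half at 42%: in this class the bonds have come less far at the saddle points of the steps with the lower reaction energies; this step is of the half with the lower reaction energies. Beside two other classes computed alike, from the most downhill on, each with its median reaction energy and the median of how far the bonds have come at its saddle points: 205 steps of the kind a 1,3-dipolar cycloaddition of a nitrile sulfide to an alkyne: -75.4 kcal/mol, 18%; 657 steps of the kind a 1,3-dipolar cycloaddition of a diazo compound to an alkene: -23.3 kcal/mol, 34%; this step's own class, 58 steps: -2.4 kcal/mol, 41%. This step's reaction energy is better taken from ωB97M-V/def2-TZVP, which on the same geometries gives -14.5 kcal/mol. At ωB97M-V/def2-TZVP the median reaction energy for this step's class would be about -9 kcal/mol in place of -2.4 kcal/mol. At ωB97M-V/def2-TZVP the median reaction energy for the 1,3-dipolar cycloaddition of a nitrile sulfide to an alkyne would be about -83 kcal/mol in place of -75.4 kcal/mol. At ωB97M-V/def2-TZVP the median reaction energy for the 1,3-dipolar cycloaddition of a diazo compound to an alkene would be about -31 kcal/mol in place of -23.3 kcal/mol.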